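`CC(C)(C)[C:7](=[CH2:8])[CH2:2][O:5][C:9](C)=[S:4]`

A tert-butyl group sits on C7, the central carbon of the allyl unit, and a methyl group sits on C9, the carbon between O5 and S4, in the reaction `CC(C)(C)[C:7](=[CH2:8])[CH2:2][O:5][C:9](C)=[S:4]>>CC(C)(C)[C:7]([CH2:8][S:4][C:9](C)=[O:5])=[CH2:2]`. As drawn, from left to right, this step is a [3,3] rearrangement of an O-allylic thiono compound to the S-allylic thiolo compound, drawn as one step. The reactant is `[CH2:8]=[C:7]([CH2:2][O:5][C:9](C)=[S:4])C(C)(C)C`: C9 carries S4 by a double bond and O5 by a single bond, O5 is joined to the methylene carbon C2, C2 is joined to C7, and C7 carries the terminal methylene carbon C8 by a double bond. The product is `[CH2:2]=[C:7]([CH2:8][S:4][C:9](C)=[O:5])C(C)(C)C`, an isomer of the reactant in which an acetyl unit, made up of C9, its methyl group and the carbonyl oxygen O5, is bound through S4 to the allyl unit. S4-C8 is the new bond on the product side, between the sulfur atom and C8. O5-C2 is the bond that is gone, between the oxygen atom and C2. In the thiocarbonyl unit, C9-O5 rises to a double bond and S4-C9 drops to a single bond. In the allyl unit, C7-C8 drops to a single bond and C2-C7 rises to a double bond. C2 and C8 each bear two hydrogens. All energies are electronic energies in the gas phase; a reaction energy is the difference between the reactant and the product, each at its lowest located minimum; the two levels differ in how the energy is computed, not in the structures: the geometries are those of B3LYP-D3(BJ)/def2-SVP. At M06-2X/def2-TZVP this step's reaction energy is -11.5 kcal/mol; at ωB97M-V/def2-TZVP it is -12.7 kcal/mol, a shift of -1.2 kcal/mol. Among the 344 steps counted for this class, the same change of level shifts the reaction energy by -1.4 kcal/mol in the median, by -1.8 kcal/mol to -1.1 kcal/mol in eight of ten; this step is among those counted and lies inside that span. Given a further step of the class, take 1.4 kcal/mol off its reaction energy at M06-2X/def2-TZVP to estimate the one at ωB97M-V/def2-TZVP, give or take 0.4 kcal/mol, that span's farthest reach from its median; such a margin covers the move from one level to the other and says nothing of the error left at the second. Applied to this step, the rule turns -11.5 kcal/mol into -12.9 kcal/mol (less 1.4 kcal/mol); the calculation at ωB97M-V/def2-TZVP has -12.7 kcal/mol; the two values lie 0.2 kcal/mol apart, inside the margin.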